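The nitrone `C=[N+]([O-])CC` and propyne `C#CC` can combine in two ways, and the fork lies in which alkyne carbon meets which end of the nitrone. With labels on the reacting atoms, the two molecules are `CC[N+:3](=[CH2:9])[O-:5]` and `C[C:7]#[CH:8]`. N3 carries the ethyl group, a double bond to the methylene end C9 and a single bond to O5; it holds the formal positive charge, and O5 holds the formal negative one. In propyne, C7 carries the methyl group, C8 carries the terminal hydrogen, and a triple bond joins the two. C9 and O5 each have to end up bonded to one alkyne carbon, and a five-membered ring closes through N3, C9, O5 and both alkyne carbons. On the substituted carbon at carbon path, C9-C7 forms and O5-C8 forms, as in `CC[N+:3](=[CH2:9])[O-:5].C[C:7]#[CH:8]>>CC[N:3]1[CH2:9][C:7](C)=[CH:8][O:5]1`. On the substituted carbon at oxygen path the pairing is crossed: C9-C8 forms and O5-C7 forms, as in `CC[N+:3](=[CH2:9])[O-:5].C[C:7]#[CH:8]>>CC[N:3]1[CH2:9][CH:8]=[C:7](C)[O:5]1`. In either case C9-N3 drops to a single bond and C7-C8 drops to a double bond, and the formal charges on N3 and O5 are gone from the product. What differs is the site of the methyl group in the ring: in `CC[N:3]1[CH2:9][C:7](C)=[CH:8][O:5]1` it stands on the ring carbon bonded to C9, and in `CC[N:3]1[CH2:9][CH:8]=[C:7](C)[O:5]1` on the ring carbon bonded to O5. Two questions stand open. Which pairing of ends has the lower barrier, and by how much? And in what respects do the two transition states differ from each other?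

Each path passes through a transition state in which the five reacting atoms form a ring. By bond order is meant the Wiberg bond order in the IAO basis, by charge the IAO charge, at B3LYP-D3(BJ)/def2-SVP. As for the position of these saddle points along the way from molecules to ring, the transition state is early in both paths. On the substituted carbon at carbon path, C7 is the alkyne carbon meeting C9, and C8 is the one meeting O5. The calculation has O5 with a charge of -0.43 e at the transition state of the substituted carbon at carbon path, next to C7 with a charge of -0.08 e and C8 with a charge of -0.17 e. On the substituted carbon at oxygen path the roles of the alkyne carbons are exchanged: C8 meets C9, and C7 meets O5. The optimised structure here has O5 with a charge of -0.46 e at the transition state of the substituted carbon at oxygen path, next to C8 with a charge of -0.28 e and C7 with a charge of 0.04 e.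

The question of height comes next. Unless something else is named, an energy here is an electronic energy at ωB97M-V/def2-TZVP on geometries from B3LYP-D3(BJ)/def2-SVP in the gas phase, and a barrier is counted from the separated molecules. Set side by side from this common start, going from the substituted carbon at carbon path to the substituted carbon at oxygen path lowers the barrier in electronic energy above the separated molecules at ωB97M-V/def2-TZVP//B3LYP-D3(BJ)/def2-SVP in the gas phase by 3.0 kcal/mol, from 16.7 kcal/mol to 13.7 kcal/mol. Of the two pairings of ends, the substituted carbon at oxygen path is favoured over the substituted carbon at carbon path, of the paths computed. Both products are five-membered rings with one double bond, C7-C8, and they differ in the site of the methyl group. How do the two reaction energies compare? The reaction energy in electronic energy between the separate, relaxed molecules of the two sides at ωB97M-V/def2-TZVP//B3LYP-D3(BJ)/def2-SVP in the gas phase on the substituted carbon at carbon path, -48.0 kcal/mol, is higher than that on the substituted carbon at oxygen path, -51.5 kcal/mol.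

What sets the two transition states apart? How far have the two forming bonds come on each path, and what charge does C9 carry there? The two paths are about the same in the mean share of their change in bond order that the two forming bonds have made and the charge on C9, all at the transition state. Next comes the balance between the two forming bonds in each ring. The synchronicity at the transition state of the substituted carbon at oxygen path, 0.85, is smaller than that at the transition state of the substituted carbon at carbon path, 0.92. O5 carries the formal negative charge in the starting nitrone, and its charge at the saddle point can be set beside its counterpart on the rival path. The charge on O5 at the transition state of the substituted carbon at oxygen path, -0.46 e, is more negative than that at the transition state of the substituted carbon at carbon path, -0.43 e. For the same two saddle points, the barrier in electronic energy above the separated molecules at B3LYP-D3(BJ)/def2-SVP in the gas phase on the substituted carbon at carbon path, 12.0 kcal/mol, is higher than that on the substituted carbon at oxygen path, 8.8 kcal/mol.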